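Student: Which way round does the three-atom partner add to the cyano-substituted ring alkene, and how high is each barrier?

Let us begin with what the drawings show. One partner, `[CH:6]#[N+:2][CH2-:9]`, is a chain of three heavy atoms. C6 is a terminal carbon with one hydrogen, N2 in the middle carries the formal positive charge, and C9 is a methylene end with the formal negative charge. The other partner, `N#C[C:5]1=[CH:4]CCC1`, is a five-membered carbon ring with one double bond, C5-C4. C5 bears the cyano group and has no hydrogen. C4 bears one hydrogen and is joined to a ring methylene.

The two ends of the chain differ, and so do the two alkene carbons, so there are two ways to join them. On path 1, C6-C5 forms and C9-C4 forms, which gives `N#C[C@@:5]12[CH:6]=[N:2][CH2:9][C@@H:4]1CCC2`. Here the carbon with the cyano group stands next to the imine carbon C6. On path 2, C6-C4 forms and C9-C5 forms, which gives `N#C[C@@:5]12CCC[C@@H:4]1[CH:6]=[N:2][CH2:9]2`. Here the carbon with the cyano group stands next to the methylene C9. In both products a new five-membered ring is fused to the old one, the alkene bond drops to a single bond, and the C6-N2 triple bond drops to a double bond.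

What would one say from the structures alone? A forecaster reasoned that C6 should be the more nucleophilic end of the chain. It reasoned that the cyano group should polarise the alkene, so that C4 would be the carbon that best accepts electrons. The forecaster expected that C6 would attack C4 while C9 would close onto C5. The forecaster argued that path 1 would put the best donor end on the least electrophilic carbon, which is also the one without hydrogen. The forecaster expected that path 2 would have the lower barrier. The gap was expected to be moderate, since the forecaster thought that a chain with no substituents could not amplify the polarisation.

A convention is needed now: unless something else is named, an energy here is an electronic energy at ωB97M-V/def2-TZVP on geometries from B3LYP-D3(BJ)/def2-SVP in the gas phase, and a barrier is counted from the separated molecules. On the order of the two barriers, the blind forecast that path 2 would have the lower barrier holds: the barrier in electronic energy above the separated molecules at ωB97M-V/def2-TZVP//B3LYP-D3(BJ)/def2-SVP in the gas phase on path 1, 5.3 kcal/mol, is higher than that on path 2, 3.7 kcal/mol. The blind forecast of 2.5 kcal/mol for the gap by which path 2 would lie below the other, both barriers taken in electronic energy above the separated molecules at ωB97M-V/def2-TZVP//B3LYP-D3(BJ)/def2-SVP in the gas phase, came out 0.9 kcal/mol too large, which counts as a hit.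

Set side by side from the common zero, the barrier in electronic energy above the separated molecules at ωB97M-V/def2-TZVP//B3LYP-D3(BJ)/def2-SVP in the gas phase of path 1 lies 1.6 kcal/mol above that of path 2. The outcome of the comparison is that path 2 is favoured over path 1, of the paths computed.

Now look at the two transition states. One more convention: bond orders are Wiberg bond orders in the IAO basis, at B3LYP-D3(BJ)/def2-SVP. As to their place along the way, the transition state is early in both paths. On path 1, C6-C5 stands at 20% of its change in bond order at the transition state of path 1, and C9-C4 stands at 28% of its change in bond order. On path 2, C6-C4 stands at 29% of its change in bond order at the transition state of path 2, and C9-C5 stands at 18% of its change in bond order. For the averages over the forming bonds, the mean share of their change in bond order that the two forming bonds have made at the transition state of path 2, 23%, and that at the transition state of path 1, 24%, are about the same. How evenly do the bonds change in each case? In the calculation, the synchronicity at the transition state of path 2, 0.77, is smaller than that at the transition state of path 1, 0.85.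

What about the product side? There, the reaction energy in electronic energy between the separate, relaxed molecules of the two sides at ωB97M-V/def2-TZVP//B3LYP-D3(BJ)/def2-SVP in the gas phase on path 1, -74.2 kcal/mol, is higher than that on path 2, -75.3 kcal/mol.

Finally, you can check the barriers at the level of the geometries themselves, where the barrier in electronic energy above the separated molecules at B3LYP-D3(BJ)/def2-SVP in the gas phase on path 2, 0.7 kcal/mol, is lower than that on path 1, 2.5 kcal/mol.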